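`C[C:6]1=[N:5][NH:7]1.C[CH:1]=[O:3]`

Five atoms carry the bonds that form or break at the saddle point: C1, O3, H7, N7 and C6 stand there in a ring. The partners are `C[C:6]1=[N:5][NH:7]1` and `C[CH:1]=[O:3]`, and the product is `C[CH:1]([OH:3])[C:6]1(C)[N:5]=[N:7]1`.

Which bonds must change? C6-C1 forms, joining the ring carbon of one molecule to the carbonyl carbon of the other. O3-H7 forms and N7-H7 breaks, so the hydrogen passes from nitrogen to oxygen. C1-O3 drops to a single bond, and an alcohol stands where the aldehyde stood. Inside the three-membered ring the double bond moves: C6-N5 drops to a single bond, and N5-N7 rises to a double bond. C6 ends with four single bonds, two of them to nitrogen.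

How high is the saddle point above the two molecules? A convention comes before any energy: what follows is electronic energy at B3LYP-D3(BJ)/def2-SVP in the gas phase wherever nothing else is named, with each barrier counted from the separated molecules. For the level at which the geometries were optimised, the calculation gives a barrier of 22.0 kcal/mol in electronic energy above the separated molecules at B3LYP-D3(BJ)/def2-SVP in the gas phase.

How far does this number move when the geometries are kept and only the level of the energy is changed? The same functional and basis set, now with no D3(BJ) term in the name, come next. Here the calculation gives a barrier of 27.0 kcal/mol in electronic energy above the separated molecules at B3LYP/def2-SVP//B3LYP-D3(BJ)/def2-SVP in the gas phase. Against the geometry's own level, going from B3LYP-D3(BJ)/def2-SVP to B3LYP/def2-SVP//B3LYP-D3(BJ)/def2-SVP, in electronic energy in the gas phase, raises the barrier, counted from the separated molecules, by 5.0 kcal/mol.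

What does the other functional, with its other basis set, make of the same saddle point? The calculation gives a barrier of 30.5 kcal/mol in electronic energy above the separated molecules at ωB97M-V/def2-TZVP//B3LYP-D3(BJ)/def2-SVP in the gas phase. Set beside the geometry's own level, going from B3LYP-D3(BJ)/def2-SVP to ωB97M-V/def2-TZVP//B3LYP-D3(BJ)/def2-SVP, in electronic energy in the gas phase, raises the barrier, counted from the separated molecules, by 8.5 kcal/mol.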